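`CC[C:1]#[N+:5][O-:3].CN(C)/[CH:6]=[CH:8]/C#N`

An ethyl group sits on C1, the carbon end of one reactant, and its methylene carbon is the atom next to the reacting centre. On the other reactant, a dimethylamino group sits on C6 and a cyano group on C8; these two groups stand trans across the C6-C8 double bond, and each of the two alkene carbons also carries one hydrogen. The first partner, propanenitrile oxide, is drawn as `CC[C:1]#[N+:5][O-:3]`: a chain of three reacting atoms, C1, N5 and O3, with C1 triply bonded to N5, a formal positive charge on N5 and a formal negative charge on O3. The second partner, `CN(C)/[CH:6]=[CH:8]/C#N`, is an alkene whose carbons differ in their neighbours: C6 is bonded directly to the amine nitrogen, and C8 to the carbon of the cyano group.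

The whole change, in the labelled form, is `CC[C:1]#[N+:5][O-:3].CN(C)/[CH:6]=[CH:8]/C#N>>CC[C:1]1=[N:5][O:3][C@H:8](C#N)[C@H:6]1N(C)C`. In this step the chain of three atoms adds across the alkene: C1-C6 forms at one end and O3-C8 forms at the other. In the same step C1-N5 drops to a double bond and C6-C8 drops to a single bond. The reacting atoms form a ring of five atoms at the transition state.

The product is `CC[C:1]1=[N:5][O:3][C@H:8](C#N)[C@H:6]1N(C)C`, an isoxazoline, and its formal charges are gone. Its ring runs through C1, N5, O3, C8 and C6. The ethyl group remains on C1, now a ring carbon doubly bonded to N5. The cyano group remains on C8, the ring carbon bonded to O3. The dimethylamino group remains on C6, which lies between C1 and C8. Both C6 and C8 keep their hydrogens and are drawn as stereocentres.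

A card of this reaction's class is counted over 33 reactions that we have computed ourselves, each with a path that joins its two ends; each is, as drawn, a 1,3-dipolar cycloaddition of a nitrile oxide to an alkene; all of them pair a nitrile oxide with an (E)-1,2-disubstituted alkene, and vary in the group on the nitrile oxide's carbon and in the (E) group on the beta carbon of the unsaturated nitrile. The level is ωB97M-V/def2-TZVP//B3LYP-D3(BJ)/def2-SVP in the gas phase, the energies are electronic, and a barrier counts from the separated molecules. Eight of ten barriers of the card lie between 10.8 kcal/mol and 21.3 kcal/mol; the median is 14.0 kcal/mol. As an estimate for a member left out, the median of the others has a mean absolute error of 4.5 kcal/mol; for 9% of the members it lies within two kcal/mol. For this reaction the estimate, the median of the other members, is 14.0 kcal/mol. Its calculated barrier is 21.7 kcal/mol. That lies over the upper end of the span of the card's middle eight tenths. The estimate came out 7.7 kcal/mol too low, a miss larger than the card's mean error of 4.5 kcal/mol. At the saddle point, C1-C6: between 2.04 Å and 2.20 Å in eight of ten of the card's reactions, 2.14 Å by the card's estimate, 2.04 Å in the calculation; O3-C8: between 2.25 Å and 2.45 Å in eight of ten of the card's reactions, 2.32 Å by the card's estimate, 2.29 Å in the calculation. The saddle point is early, judged by how far the bond changes have come.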